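In `[H]/N=[C:8](/[NH2:6])[CH2:4][C:3](C=O)=[CH2:7]>>O=C[C:3]([CH3:7])=[CH2:4].N=[C:8]=[NH:6]`, C8 carries two nitrogens, an imine nitrogen and the amino nitrogen N6, and a single bond runs from C8 to the methylene carbon C4. C4 is joined to C3. C3 bears the formyl group and is double-bonded to the terminal methylene carbon C7. N6 holds the hydrogen H6, and C7 is the carbon that receives it.

Which bonds must change to reach the two products, `[CH2:4]=[C:3]([CH3:7])C=O` and `N=[C:8]=[NH:6]`? Two bonds break, N6-H6 and C4-C8, and one forms, C7-H6. C8-N6 rises to a double bond. C4-C3 rises to a double bond as well, and C3-C7 drops to a single bond. At the saddle point the reacting atoms form a ring of six atoms.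

Where do the structures come from? The saddle point and the minima on both sides were optimised at B3LYP-D3(BJ)/def2-SVP, and every other level here is a single point on those structures. Two questions stay open: how high is the barrier at each level, and how large is each shift against the level of the geometry?

Start with the level of the geometry. The level is B3LYP-D3(BJ)/def2-SVP in the gas phase and the energies are given in electronic energy, unless something else is named; a barrier is counted from the minimum at the reactant end of the path. For this step of hydrogen transfer and carbon-carbon cleavage, the calculation finds a 57.0 kcal/mol barrier in electronic energy above the minimum at the reactant end of the path at B3LYP-D3(BJ)/def2-SVP in the gas phase.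

What do the single points give for the same saddle point? The first of them yields a 57.4 kcal/mol barrier in electronic energy above the minimum at the reactant end of the path at B3LYP/def2-SVP//B3LYP-D3(BJ)/def2-SVP in the gas phase. The second yields a 65.1 kcal/mol barrier in electronic energy above the minimum at the reactant end of the path at ωB97M-V/def2-TZVP//B3LYP-D3(BJ)/def2-SVP in the gas phase.

Now the energy that separates the two ends of the path. The level of the geometry gives a 15.8 kcal/mol reaction energy in electronic energy between the minima at the two ends of the path at B3LYP-D3(BJ)/def2-SVP in the gas phase. The first single point comes out with a 14.7 kcal/mol reaction energy in electronic energy between the minima at the two ends of the path at B3LYP/def2-SVP//B3LYP-D3(BJ)/def2-SVP in the gas phase. The second comes out with a 17.5 kcal/mol reaction energy in electronic energy between the minima at the two ends of the path at ωB97M-V/def2-TZVP//B3LYP-D3(BJ)/def2-SVP in the gas phase.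

That leaves the shifts in the barrier, taken in the same order of levels. How much of the barrier belongs to the dispersion term? In this step, at B3LYP-D3(BJ)/def2-SVP, in electronic energy, the D3(BJ) dispersion term moves the barrier, counted from the minimum at the reactant end of the path, by 0.4 kcal/mol, which counts as about the same. And what does the change of both functional and basis set bring for this saddle point? Here, going from B3LYP-D3(BJ)/def2-SVP to ωB97M-V/def2-TZVP//B3LYP-D3(BJ)/def2-SVP, in electronic energy in the gas phase, raises the barrier, counted from the minimum at the reactant end of the path, by 8.1 kcal/mol.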